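In `CCOC(=O)[C:6]1=[C:10](C)[O:5][C:1](=[O:7])[C:3]1=[O:8]>>CCOC(=O)[C:6]([C:10](C)=[O:5])=[C:3]=[O:8].[C-:1]#[O+:7]`, the bonds that have to break are O5-C1 and C1-C3, and no pair of atoms unbonded on the left becomes bonded on the right. The step drawn here, read from left to right, is a loss of carbon monoxide from a furan-2,3-dione to an alpha-oxoketene. The reactant `CCOC(=O)[C:6]1=[C:10](C)[O:5][C:1](=[O:7])[C:3]1=[O:8]` is a single molecule with one five-membered ring, made up of four carbons and one oxygen. C1 is a ring carbonyl carbon, double-bonded to O7, with O5 and C3 as its ring neighbours. O5 is the ring oxygen, singly bonded to C10 and to C1. C3 is the second ring carbonyl carbon, double-bonded to O8. C6-C10 is drawn as the ring's double bond, with the ethyl ester group on C6 and the methyl group on C10. The loss of O5-C1 and C1-C3 sets C1 free with O7 as `[C-:1]#[O+:7]`, a separate molecule of two atoms, with a negative formal charge on C1 and a positive one on O7. C1-O7 rises to a triple bond. The other product, `CCOC(=O)[C:6](=[C:3]=[O:8])[C:10](C)=[O:5]`, is an open chain with no ring. In it, O5-C10 rises to a double bond, and C10 with its methyl group is now an acetyl group. C6-C10 drops to a single bond. C3-C6 rises to a double bond, and C3 is now the central carbon of the ketene unit. Both reaction energies are differences between the separate, relaxed molecules of the two sides, product side less reactant side; energies, geometries and harmonic frequencies alike come from B3LYP-D3(BJ)/def2-SVP, gas phase; throughout this class one molecule becomes two; 298.15 K, every species an ideal gas at 1 atm. For this step the calculation gives a reaction energy of 19.4 kcal/mol in electronic energy and of 4.2 kcal/mol in free energy: its correction is -15.2 kcal/mol. The entropy term alone comes to -12.6 kcal/mol: two molecules move and turn freely where one did, and what was vibration is now free motion; zero-point energy and thermal enthalpy make up the other -2.6 kcal/mol of the correction. Over 8,144 computed steps of every class in which one molecule becomes two (up to 24 non-hydrogen atoms), the middle one of the corrections is -15.1 kcal/mol; four in five stay between -17.1 kcal/mol and -13.3 kcal/mol; so a step of no known class is estimated by its electronic reaction energy less 15.1 kcal/mol, with 2.0 kcal/mol as the margin. The margin is too narrow for some kinds of splitting, though, which take off about 18 kcal/mol. Within the class, over 350 counted steps, the correction has its median at -15.7 kcal/mol; -16.2 kcal/mol to -14.9 kcal/mol holds four of five; the step told here stands inside that range. The reaction energy in free energy of a further step of this class is estimated by its electronic reaction energy less 15.7 kcal/mol, the margin being 0.8 kcal/mol (how far that range reaches from its median); it is the correction's spread that the margin measures: how accurate the reaction energy is at this level is another matter. Here the rule by the count of molecules yields 4.3 kcal/mol and the calculation 4.2 kcal/mol: a gap of 0.1 kcal/mol, inside that rule's margin of 2.0 kcal/mol. The class's rule on this step: 19.4 kcal/mol less 15.7 kcal/mol gives 3.7 kcal/mol, 0.5 kcal/mol from the computed 4.2 kcal/mol, inside the class's margin of 0.8 kcal/mol; on this step the rule by the count of molecules is the closer of the two. On the same geometries the more reliable ωB97M-V/def2-TZVP gives this step an electronic reaction energy of +11.9 kcal/mol. In free energy that makes -3.3 kcal/mol, which is downhill, not uphill.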